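The methyl member: `C/[CH:3]=[N+:6](/C)[O-:7].[CH:9]#[CH:2]>>C[C@@H:3]1[N:6](C)[O:7][CH:2]=[CH:9]1`

The tert-butyl member: `CC(C)(C)/[CH:3]=[N+:6](/C)[O-:7].[CH:9]#[CH:2]>>CC(C)(C)[C@H:3]1[N:6](C)[O:7][CH:2]=[CH:9]1`

The two reactions shown share their class: either one, taken from left to right as drawn, is a 1,3-dipolar cycloaddition of a nitrone to an alkyne.

Same in both reactions, for my own later use: the left-hand side pairs a nitrone with the alkyne, whose C9 and C2 share a triple bond, and the nitrone has C3 double-bonded to N6 and N6 bonded to O7. On that side N6 has a formal plus charge and O7 a formal minus charge. The right-hand side of each reaction is one neutral molecule, with a ring of five atoms running C3, N6, O7, C2, C9 and back to C3. Two bonds are new on the right in both reactions: C3-C9 and O7-C2 form. C3-N6 drops to a single bond. C9-C2 is triple on the left and double on the right, and that double bond lies inside the ring.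

Now the one change between the members. The methyl member has a methyl group on C3, and the tert-butyl member has a tert-butyl group on C3. That group is bonded directly to C3 on both sides of each reaction, which puts it on an atom whose bonds change: on the left it is on the nitrone carbon, on the right on the ring carbon bonded to N6 and C9.

Which member has the lower, that is the more negative, reaction energy is said only for differences above 1.0 kcal/mol; the four numbers rest on the structures optimised at B3LYP-D3(BJ)/def2-SVP; one definition serves both members: right-hand side less left-hand side, taken between the separate, relaxed molecules of the two sides; only the level changes; the reaction energies stay electronic and in the gas phase.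

At B3LYP-D3(BJ)/def2-SVP the reaction energy of the methyl member is -49.4 kcal/mol and that of the tert-butyl member -51.9 kcal/mol: a difference of 2.5 kcal/mol, and the tert-butyl member lies lower.

At ωB97M-V/def2-TZVP the methyl member shows a reaction energy of -49.1 kcal/mol, the tert-butyl member one of -52.1 kcal/mol; the two differ by 3.0 kcal/mol, with the tert-butyl member the lower.

The tert-butyl member's reaction energy less the methyl member's equals the energy of an exchange on paper, in which the tert-butyl member's reaction runs forwards and the methyl member's backwards.

On going from B3LYP-D3(BJ)/def2-SVP to ωB97M-V/def2-TZVP the reaction energy of the methyl member shifts by +0.3 kcal/mol, the one of the tert-butyl member by -0.2 kcal/mol; the difference was -2.5 kcal/mol and becomes -3.0 kcal/mol: a change of 0.5 kcal/mol.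

The count for this class covers 474 pairs built from 451 reactions: a reaction energy shifts by 1.0 kcal/mol in the median, a difference by 0.7 kcal/mol (sizes only); eight in ten differences change by 1.9 kcal/mol at most; ranking is possible at B3LYP-D3(BJ)/def2-SVP for 310 pairs: at ωB97M-V/def2-TZVP the ranking comes out the same in 280, opposite in 1, too close to call in 29; the pairs counted for the class include this pair.

If a pair is a new one of this class, take the difference as it stands at B3LYP-D3(BJ)/def2-SVP and use that value at ωB97M-V/def2-TZVP: eight pairs out of ten stay within 1.9 kcal/mol; in 280 of the 310 ranked pairs the lower member stays the same; a difference changes by 0.7 kcal/mol in the median, a reaction energy on its own shifts by 1.0 kcal/mol: more, though not twice as much; the 1.9 kcal/mol reflects how the differences scatter, not how accurate either level is.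

The rule, applied to this pair, misses by 0.5 kcal/mol, within the 1.9 kcal/mol allowed; at B3LYP-D3(BJ)/def2-SVP as at ωB97M-V/def2-TZVP, the lower reaction energy belongs to the tert-butyl member.

How often such an estimate holds was counted on some computed cases of the class; for further cases it may hold less often.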